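`C[C:1]#[N+:4][O-:7].COC[C:5]#[CH:8]>>COC[c:5]1[o:7][n:4][c:1](C)[cH:8]1`

`C[C:1]#[N+:4][O-:7].COB(OC)[C:5]#[CH:8]>>COB(OC)[c:5]1[o:7][n:4][c:1](C)[cH:8]1`

The two reactions drawn here belong to one class: read from left to right, each is a 1,3-dipolar cycloaddition of a nitrile oxide to an alkyne.

One change separates the two structures: the group on C5 of the alkyne, a methoxymethyl group in the methoxymethyl member and a dimethoxyboryl group in the dimethoxyboryl member. In the methoxymethyl member, C5 carries a methylene carbon, and that carbon carries the ether oxygen with its methyl. In the dimethoxyboryl member, C5 carries boron directly, and boron carries two methoxy groups. Everything else is shared. The nitrile oxide is acetonitrile oxide in both: a methyl on C1, C1 triple-bonded to N4, which has the positive formal charge, and N4 bonded to O7, which has the negative one. The other alkyne carbon, C8, is terminal and carries one hydrogen. Two bonds form, C1-C8 and O7-C5, and no bond breaks outright. C1-N4 and C8-C5, both triple as drawn, end up as ring bonds. The changed group sits on C5, an atom that gains a bond. Each product is an isoxazole, a ring of five atoms running O7, N4, C1, C8, C5. C1 keeps its methyl, C8 its hydrogen, and C5 the group that differs.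

For either member a barrier is the height above the separated molecules; every barrier below is an electronic energy at B3LYP-D3(BJ)/def2-SVP; both media use one set of geometries, optimised in the gas phase; which barrier is the lower is said only for gaps over 1.0 kcal/mol.

The barriers in the gas phase are 9.3 kcal/mol for the methoxymethyl member and 6.5 kcal/mol for the dimethoxyboryl member; the dimethoxyboryl member's is the lower by 2.8 kcal/mol.

The methoxymethyl member comes to a barrier of 10.4 kcal/mol in a conductor-like polarizable continuum model of toluene, the dimethoxyboryl member to one of 7.4 kcal/mol, a gap of 3.0 kcal/mol with the dimethoxyboryl member as the lower.

The barriers move by +1.1 kcal/mol for the methoxymethyl member and by +0.9 kcal/mol for the dimethoxyboryl member between the gas phase and the conductor-like model of toluene; taken as the dimethoxyboryl member's barrier less the methoxymethyl member's, the gap is -2.8 kcal/mol in the gas phase and -3.0 kcal/mol in the conductor-like model of toluene, a move of 0.2 kcal/mol.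

Over 244 counted pairs, made of 171 reactions of this class, the median size of a barrier's move is 1.1 kcal/mol, that of a gap's move 0.2 kcal/mol; 0.5 kcal/mol or less is the move of eight gaps in ten; of the 130 pairs whose gap is called in the gas phase, the order in the conductor-like model of toluene is the same in 116, the reverse in none and too close to call in 14; the class's count takes in this pair too.

For a further pair of this class, carry the gap over from the gas phase to the conductor-like model of toluene unchanged and allow 0.5 kcal/mol, which covers eight cases of ten; the barriers themselves move at least twice as far: 1.1 kcal/mol in the median against 0.2 kcal/mol; how true the continuum model is lies outside these numbers.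

The gap of this pair moves by 0.2 kcal/mol, which lies within the 0.5 kcal/mol that covers eight cases of ten; the order of the two holds, with the dimethoxyboryl member the lower in the gas phase as in the conductor-like model of toluene.

How often such an estimate holds was counted on some computed cases of the class; for further cases it may hold less often.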